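Only the drawn reaction is at hand: `CCc1cc(NC(=O)c2nn[nH]n2)[c:5]([O-:1])c(OC)c1.C=C[CH2:9][Br:3]>>C=C[CH2:9][O:1][c:5]1c(NC(=O)c2nn[nH]n2)cc(CC)cc1OC.[Br-:3]`. The forecaster reasoned at first sight that O1 would attack C9 in one step with bromide leaving. The change drawn is an SN2 attack on an alkyl halide by an aryloxide. In the drawing, O1 is bonded to ring carbon C5 of the substrate, and Br3 is bonded to the methylene carbon C9 of the allyl bromide, next to the vinyl group. O1-C9 forms and C9-Br3 breaks.

The forecaster thought the vinyl group would help, since its pi system should overlap with the orbital developing at C9. Against that, the forecaster judged this oxygen to be a weaker nucleophile than a simple phenoxide. The forecaster argued that the amide hydrogen next to O1 would bind back to that oxygen. The forecaster assumed that the tetrazole carboxamide would draw charge away from the ring. That internal contact should weaken as charge moved from O1 toward bromide, which should raise the barrier relative to a bare phenoxide. Contacts between the allyl hydrogens and the anion should also be partly lost at the transition state. From these reasons the forecaster inferred a figure for the free energy barrier.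

For the lengths, the reaction was thought to be exothermic, since bromide should hold its charge better than this phenoxide and a strong carbon-oxygen bond should form. The forecaster concluded that the transition state would be early to central. The forecaster expected C9-Br3 to be stretched moderately beyond its normal length and O1-C9 to stay long.

The source of energies and structures is a neural network potential named OrbMol v2. Numbers mean gas-phase free energy (low modes treated after Grimme, at 298 K and 1 atm), counted from the partners' complex, unless said otherwise. This step carries a barrier of 11.8 kcal/mol. The blind guess of 14.0 kcal/mol for the barrier came out 2.2 kcal/mol too high. The path was followed from one initial conformer.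

The geometry opens with the two outer pictures: the reactant side shows C9-Br3 measuring 1.98 Å at the path's start, and the product side shows O1-C9 at 1.44 Å in the path's last minimum. The charges and the Wiberg bond orders stem from GFN2-xTB. The saddle point carries an O1-C9 bond order of 0.26 in the transition state and a C9-Br3 bond order of 0.47, beside a C5-O1 bond order of 1.30. The atoms O1, C9 and Br3 span an angle O1-C9-Br3 of 166° in the transition state. Between the partners, the substrate has given up charge at the saddle point, and the allyl bromide has taken up charge at the saddle point.

The two distances at the transition state remain. For the leaving bromide, the computed structure shows a C9-Br3 distance of 2.45 Å in the transition structure. The guess of 2.34 Å for C9-Br3 was 0.11 Å too short. For the incoming oxygen, the structure has O1-C9 of length 2.10 Å in the transition structure. The forecast of 2.05 Å for O1-C9 ended up 0.05 Å too short. The potential approximates ωB97M-V in def2-TZVPD.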